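The reactant `c1ccc(C[C@@H:5]2[CH:3]=[CH:7][CH:4]=[CH:2]2)cc1` is a five-membered carbon ring. C5 is the one saturated ring atom: it bears the hydrogen H5 and a benzyl group, that is, a methylene link to a phenyl ring. On either side of C5 stand C3 and C2, each the end of a double bond, and C7 and C4 close the ring between them.

Which bonds must change to reach `c1ccc(C[C:5]2=[CH:3][CH:7]=[CH:4][CH2:2]2)cc1`? H5 leaves C5 and arrives on the neighbouring ring atom C2: H5-C5 breaks and H5-C2 forms. C2 becomes the saturated ring atom. The double bonds move round the ring in the same step: C5-C3 rises to a double bond, C3-C7 drops to a single bond, C7-C4 rises to a double bond, and C4-C2 drops to a single bond. The benzyl group stays on C5, which now belongs to the diene; the phenyl ring and the methylene link take no part in the list of changing bonds.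

How high does the hydrogen have to climb on its way from one carbon to the next, and what does the move return? An energy needs a convention, and here the level is B3LYP-D3(BJ)/def2-SVP in the gas phase and the energies are given in electronic energy, unless something else is named; a barrier is counted from the reactant at its lowest located minimum.

The saddle point and both minima were optimised there, and for the climb the calculation finds a barrier in electronic energy above the reactant at its lowest located minimum at B3LYP-D3(BJ)/def2-SVP in the gas phase that comes to 24.8 kcal/mol. Across the step stands a reaction energy of -3.3 kcal/mol in electronic energy between the separate, relaxed molecules of the two sides at B3LYP-D3(BJ)/def2-SVP in the gas phase.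

What does the barrier become when single points at other levels are taken on these optimised structures? Keeping the name of the method and exchanging the basis set comes next: in electronic energy in the gas phase, the change from B3LYP-D3(BJ)/def2-SVP to B3LYP-D3(BJ)/def2-TZVP//B3LYP-D3(BJ)/def2-SVP raises the barrier, counted from the reactant at its lowest located minimum, by 1.2 kcal/mol. The single points at this level yield a barrier in electronic energy above the reactant at its lowest located minimum at B3LYP-D3(BJ)/def2-TZVP//B3LYP-D3(BJ)/def2-SVP in the gas phase that comes to 26.0 kcal/mol, beside a reaction energy of -3.0 kcal/mol in electronic energy between the separate, relaxed molecules of the two sides at B3LYP-D3(BJ)/def2-TZVP//B3LYP-D3(BJ)/def2-SVP in the gas phase.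

What does the next level on the same structures bring? There, in electronic energy in the gas phase, the change from B3LYP-D3(BJ)/def2-SVP to PBE0-D3(BJ)/def2-TZVP//B3LYP-D3(BJ)/def2-SVP lowers the barrier, counted from the reactant at its lowest located minimum, by 2.0 kcal/mol. The hydrogen shift then has a barrier in electronic energy above the reactant at its lowest located minimum at PBE0-D3(BJ)/def2-TZVP//B3LYP-D3(BJ)/def2-SVP in the gas phase that comes to 22.8 kcal/mol, and the two sides are separated by a reaction energy of -3.3 kcal/mol in electronic energy between the separate, relaxed molecules of the two sides at PBE0-D3(BJ)/def2-TZVP//B3LYP-D3(BJ)/def2-SVP in the gas phase.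

One level remains. What does it make of the reaction energy? The answer is a reaction energy of -2.4 kcal/mol in electronic energy between the separate, relaxed molecules of the two sides at M06-2X/6-311+G(d,p)//B3LYP-D3(BJ)/def2-SVP in the gas phase. For the climb itself the result is a barrier in electronic energy above the reactant at its lowest located minimum at M06-2X/6-311+G(d,p)//B3LYP-D3(BJ)/def2-SVP in the gas phase that comes to 24.4 kcal/mol. As for the distance to the starting value, in electronic energy in the gas phase, the change from B3LYP-D3(BJ)/def2-SVP to M06-2X/6-311+G(d,p)//B3LYP-D3(BJ)/def2-SVP moves the barrier, counted from the reactant at its lowest located minimum, by 0.4 kcal/mol, which counts as about the same.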